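How high is the barrier here? I turn to the drawing. `[cH:10]1cc(Cl)c[c:5]([c:8]1-[c:9]1[n:3](-[c:2]2ccccc2)/c(=N\N=C\c2ccc(C(F)(F)F)cc2)s[cH:1]1)[Cl:7]` I find a benzene ring bound through C8 to C9 of a five-membered ring. That ring holds a sulfur, N3 and C1. From the ring carbon between the sulfur and N3, a nitrogen chain runs out to a benzene ring with a trifluoromethyl group. I leave that far chain aside for now. I ask where my figures come from. The neural network potential OrbMol v2 gave the energies and structures. I fix my eye on the bond C8-C9. The step is a rotation around the bond between two aromatic rings, through the plane. Next I check the neighbours of that bond. Next to the axis, C5 bears a chlorine, C10 bears a hydrogen, N3 bears an aryl ring and C1 bears a hydrogen. Which atoms meet on the way? Going through the plane brings C5 past C1 and C10 past N3. Now I read the three points in order. How far do the rings swing? The angle between the two ring planes is about 90° in the form it leaves, 15° at the saddle and about 80° in the form it reaches. Does the axis itself change? In the form it leaves C8-C9 is 1.48 Å, at the saddle point 1.49 Å, in the form it reaches 1.48 Å. What does the angle at C8 do? In the form it leaves the angle C5-C8-C9 is 122°, at the saddle point 125°, in the form it reaches 122°. I want the exact turn at the top too. The dihedral angle C5-C8-C9-N3 is 161° at the saddle. How tight do the contacts get? At the transition state, where C5 meets C1, Cl7···H1 is down to 2.38 Å. At the transition state, where C10 meets N3, H10···C2 is down to 2.24 Å. I pause to note the standard behind these figures. The potential aims to copy ωB97M-V in def2-TZVPD. Now I count the energy. The scale is gas-phase electronic energy, from the first minimum. I read off a barrier of 12.8 kcal/mol for this climb. The path was followed from a single starting conformer. Where does the path end? The end lies at 0.1 kcal/mol against the start, which counts as level. I mark the edge of this walk before I stop. The passage with C5 facing N3 was not computed.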